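Notes to self on the vinyl and hydrogen transfer from an allylic amine to formic acid. The forecaster could see the drawn structures, the list of bonds that change, and the level and medium asked for. It could see no number from the calculation.

The structures: partner A is `C=[CH:7][CH:8](C)[NH2:9]`, which bears H9, C7, C8 and N9, and partner B is `[O:5]=[CH:4]O`, which bears C4 and O5. The whole labelled step is `O[CH:4]=[O:5].C=[CH:7][CH:8](C)[NH2:9]>>[H]/[N:9]=[CH:8]/C.C=[CH:7][CH:4](O)[OH:5]`. As drawn, C4-C7 forms and O5-H9 forms. C7-C8 breaks and H9-N9 breaks. C8-N9 rises to a double bond, and C4-O5 drops to a single bond. The reacting atoms O5, H9, N9, C8, C7 and C4 close a ring of six atoms at the transition state. The products are `[H]/N=C/C` and `C=CC(O)O`.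

Now the forecast. The forecaster reasoned that the hydroxyl group on C4 would make this carbon a poorer target than that of a plain aldehyde, so that forming C4-C7 should cost extra. It thought the amine hydrogen would be given up reluctantly. It reasoned that C7-C8 is an ordinary sigma bond and that its cleavage would come with hardly any driving force, since the carbon-nitrogen pi bond won should roughly balance the carbon-oxygen pi bond lost. The methyl group on C8 was expected to help the growing imine carbon somewhat. From all this the forecaster concluded that the barrier should lie clearly above that of a simple proton shift. For the geometry, the forecaster pictured H9 roughly midway between N9 and O5, and it expected C4-C7 to be still long, as would be usual for a pericyclic bond in the making. The forecaster argued that the step should be close to thermoneutral with all bond changes going in step, so that the transition state should sit in the middle of the path.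

Then the calculation, geometry to begin with. The optimised saddle point has C4-C7 measuring 1.77 Å at the transition state, against C4-C7 measuring 1.51 Å at the product end of the path. The blind forecast of 2.10 Å for C4-C7 at the transition state is 0.33 Å longer than the calculated value. For the hydrogen, the same structure shows O5-H9 measuring 1.51 Å and H9-N9 measuring 1.08 Å. On the oxygen-hydrogen distance: the forecast of 1.30 Å for O5-H9 is 0.21 Å shorter than the calculated value.

Next question: how far has each bond come? A convention to note: bond orders are Wiberg bond orders in the IAO basis and charges are IAO charges, at B3LYP-D3(BJ)/def2-SVP. Among the forming bonds, C4-C7 has made 67% of its change in bond order at the transition state, while O5-H9 has made 22% of its change in bond order. Among the breaking bonds, C7-C8 has made 56% of its change in bond order, and H9-N9 has made 25% of its change in bond order. The guess that all bond changes would go in step does not hold: the vinyl transfer runs ahead of the hydrogen transfer. Over the set, on average the four forming and breaking bonds stand at 42% of their change in bond order. As for where the saddle point sits, the blind forecast that the transition state would be central holds: this is a central transition state.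

Energies come at the end, and for these the level is ωB97M-V/def2-TZVP//B3LYP-D3(BJ)/def2-SVP in the gas phase and the energies are given in electronic energy, unless something else is named; a barrier is counted from the complex of the two partners. The two ends of the path are separated by a reaction energy in electronic energy between the minima at the two ends of the path at ωB97M-V/def2-TZVP//B3LYP-D3(BJ)/def2-SVP in the gas phase that comes to 15.9 kcal/mol. At this level and between these minima, the step is more uphill than the forecaster's guess of close to thermoneutral. What the distortion costs each molecule: the electronic distortion energy of partner A at B3LYP-D3(BJ)/def2-SVP in the gas phase, 62.3 kcal/mol, is larger than that of partner B, 28.1 kcal/mol. The climb itself is a barrier in electronic energy above the complex of the two partners at ωB97M-V/def2-TZVP//B3LYP-D3(BJ)/def2-SVP in the gas phase that comes to 67.5 kcal/mol. The blind forecast of 40.0 kcal/mol for the barrier in electronic energy above the complex of the two partners at ωB97M-V/def2-TZVP//B3LYP-D3(BJ)/def2-SVP in the gas phase lies 27.5 kcal/mol under the calculated value.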